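Two bonds have to be made in `CC[N+:9](=[CH2:2])[O-:3].c1cncc(C[C:5]#[CH:8])c1>>CC[N:9]1[CH2:2][C:5](Cc2cccnc2)=[CH:8][O:3]1`: C2-C5 and O3-C8. The drawing shows no bond that is lost outright. In `[CH2:2]=[N+:9]([O-:3])CC` the carbon C2 is a methylene end, doubly bonded to N9. N9 carries the ethyl group and a formal positive charge, and O3, singly bonded to N9, carries a formal negative charge. In `[CH:8]#[C:5]Cc1cccnc1` the triple bond C5-C8 has a hydrogen on C8, while C5 carries a methylene group attached to a pyridine ring. The drawing pairs C2 with the substituted alkyne carbon C5, and O3 with the terminal carbon C8. Across the reaction C2-N9 drops to a single bond, and C5-C8 drops to a double bond. The product bears no formal charges and holds a five-membered ring of N9, C2, C5, C8 and O3, closed by the two new bonds. The ethyl group stays on N9, and the pyridine ring stands outside the new ring, attached to C5 through its methylene group.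

The step drawn here, read from left to right, is a 1,3-dipolar cycloaddition of a nitrone to an alkyne.

The saddle point and the minima on both sides were optimised at B3LYP-D3(BJ)/def2-SVP in the gas phase, and every other level here is a single point on those geometries. At the saddle point the reacting atoms form a ring of five atoms. How high does that saddle point lie at the level of its own geometry? What does the dispersion term do to that number? And what do other levels give on these structures, for the barrier and for the reaction energy?

Unless something else is named, barriers are counted from the separated molecules and given in electronic energy, in the gas phase, at B3LYP-D3(BJ)/def2-SVP. For the step as drawn, the calculation finds a 7.6 kcal/mol barrier at B3LYP-D3(BJ)/def2-SVP in the gas phase, in electronic energy, above the separated molecules. The step as a whole carries a -51.1 kcal/mol reaction energy at B3LYP-D3(BJ)/def2-SVP in the gas phase, in electronic energy, between the separate, relaxed molecules of the two sides.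

The first change of treatment concerns the dispersion term alone. With that term removed from the energy, the calculation returns a 17.4 kcal/mol barrier at B3LYP/def2-SVP//B3LYP-D3(BJ)/def2-SVP in the gas phase, in electronic energy, above the separated molecules. At B3LYP-D3(BJ)/def2-SVP, in electronic energy, the D3(BJ) dispersion term lowers the barrier, counted from the separated molecules, by 9.8 kcal/mol. For the step as a whole, this treatment carries a -44.5 kcal/mol reaction energy at B3LYP/def2-SVP//B3LYP-D3(BJ)/def2-SVP in the gas phase, in electronic energy, between the separate, relaxed molecules of the two sides.

Next comes a second functional, with the dispersion term back in place and the basis set unchanged. On the same structures, the computed result is a 6.2 kcal/mol barrier at PBE0-D3(BJ)/def2-SVP//B3LYP-D3(BJ)/def2-SVP in the gas phase, in electronic energy, above the separated molecules. Set against the level of the geometry, in electronic energy in the gas phase, the change from B3LYP-D3(BJ)/def2-SVP to PBE0-D3(BJ)/def2-SVP//B3LYP-D3(BJ)/def2-SVP lowers the barrier, counted from the separated molecules, by 1.4 kcal/mol. The step as a whole now stands at a -58.6 kcal/mol reaction energy at PBE0-D3(BJ)/def2-SVP//B3LYP-D3(BJ)/def2-SVP in the gas phase, in electronic energy, between the separate, relaxed molecules of the two sides.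

The last entry in the series keeps this second functional and changes the basis set. On the same geometries, the calculation yields a 10.3 kcal/mol barrier at PBE0-D3(BJ)/def2-TZVP//B3LYP-D3(BJ)/def2-SVP in the gas phase, in electronic energy, above the separated molecules. Set once again against the level of the geometry, in electronic energy in the gas phase, the change from B3LYP-D3(BJ)/def2-SVP to PBE0-D3(BJ)/def2-TZVP//B3LYP-D3(BJ)/def2-SVP raises the barrier, counted from the separated molecules, by 2.7 kcal/mol. The step as a whole closes the series with a -52.8 kcal/mol reaction energy at PBE0-D3(BJ)/def2-TZVP//B3LYP-D3(BJ)/def2-SVP in the gas phase, in electronic energy, between the separate, relaxed molecules of the two sides.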